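In the diene `[CH2:9]=[CH:3]/[CH:2]=[CH:8]/F` a fluorine sits on the terminal carbon C8, while the other terminus, C9, is a plain methylene end. In the ring of `O=C1[CH:7]=[CH:4]C(=O)C(Br)=C1` the reacting carbons C4 and C7 each carry one hydrogen and each stand next to a carbonyl group; the bromine sits on the other double bond of the ring, which takes no part. As drawn, C9-C4 forms and C8-C7 forms, C3-C2 rises to a double bond, and C9-C3, C2-C8 and C4-C7 each drop to a single bond. The reacting atoms form a ring of six at the transition state, which is endo, and the product is `O=C1C=C(Br)C(=O)[C@@H]2CC=C[C@H](F)[C@H]12`.

The forecaster reasoned that the two carbonyl groups beside C4 and C7 should speed the addition, and that the bromine should help further. It thought that the fluorine would leave the diene with no great advantage, and that the fluorine would raise the barrier slightly at the C8 end. For the reaction energy the forecaster expected a clear release of energy from trading two pi bonds for two sigma bonds. It reasoned that this release should be reduced because the quinone ring would give up part of its conjugation.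

A convention is needed at this point: barriers are counted from the separated molecules; unless something else is named they are given in electronic energy, in the gas phase, at ωB97M-V/def2-TZVP//B3LYP-D3(BJ)/def2-SVP. For this saddle point the calculation gives a barrier in electronic energy above the separated molecules at ωB97M-V/def2-TZVP//B3LYP-D3(BJ)/def2-SVP in the gas phase that comes to 13.3 kcal/mol. On the height of the step, the blind forecast of 15.0 kcal/mol for the barrier in electronic energy above the separated molecules at ωB97M-V/def2-TZVP//B3LYP-D3(BJ)/def2-SVP in the gas phase lies 1.7 kcal/mol over the calculated value and counts as a hit. The two sides of the reaction are separated by a -45.7 kcal/mol reaction energy in electronic energy between the separate, relaxed molecules of the two sides at ωB97M-V/def2-TZVP//B3LYP-D3(BJ)/def2-SVP in the gas phase. The blind forecast of -25.0 kcal/mol for the reaction energy in electronic energy between the separate, relaxed molecules of the two sides at ωB97M-V/def2-TZVP//B3LYP-D3(BJ)/def2-SVP in the gas phase lies 20.7 kcal/mol over the calculated value.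

The same saddle point can be quoted in other kinds of energy. With vibrations at their lowest level included one obtains a barrier in electronic energy with zero-point energy above the separated molecules at ωB97M-V/def2-TZVP//B3LYP-D3(BJ)/def2-SVP in the gas phase that comes to 15.1 kcal/mol. The enthalpy of activation is the difference in heat content between the saddle point and the starting molecules, thermal terms included. Here it appears as a barrier in enthalpy above the separated molecules at ωB97M-V/def2-TZVP//B3LYP-D3(BJ)/def2-SVP in the gas phase that comes to 14.3 kcal/mol. The next kind is a barrier in free energy (harmonic, 1 atm) above the separated molecules at ωB97M-V/def2-TZVP//B3LYP-D3(BJ)/def2-SVP in the gas phase that comes to 28.9 kcal/mol. A different treatment of the low modes leads to a barrier in free energy (low modes after Grimme, 1 atm) above the separated molecules at ωB97M-V/def2-TZVP//B3LYP-D3(BJ)/def2-SVP in the gas phase that comes to 29.5 kcal/mol, and the other standard state to a barrier in free energy (low modes after Grimme, 1 M) above the separated molecules at ωB97M-V/def2-TZVP//B3LYP-D3(BJ)/def2-SVP in the gas phase that comes to 27.6 kcal/mol.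

Next come other levels on the same geometries: the barrier in electronic energy above the separated molecules in the gas phase, always with the saddle point and the minima on both sides as optimised at B3LYP-D3(BJ)/def2-SVP, comes to 6.4 kcal/mol at B3LYP-D3(BJ)/def2-SVP, 8.6 kcal/mol at M06-2X/6-31G(d), 7.5 kcal/mol at PBE0-D3(BJ)/def2-TZVP, 10.7 kcal/mol at ωB97X-D/def2-SVP and 13.3 kcal/mol at ωB97M-V/def2-TZVP. Against the level of the geometry itself, in electronic energy in the gas phase, the change from B3LYP-D3(BJ)/def2-SVP to ωB97X-D/def2-SVP//B3LYP-D3(BJ)/def2-SVP raises the barrier, counted from the separated molecules, by 4.3 kcal/mol. The medium is taken up at the end. For acetonitrile, going from the gas phase to the SMD (solvation model based on density) continuum model of acetonitrile at B3LYP-D3(BJ)/def2-SVP, in electronic energy, lowers the barrier, counted from the separated molecules, by 2.2 kcal/mol. For toluene, going from the gas phase to the SMD (solvation model based on density) continuum model of toluene at B3LYP-D3(BJ)/def2-SVP, in electronic energy, moves the barrier, counted from the separated molecules, by 0.4 kcal/mol, which counts as about the same.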